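Look at the reacting atoms of `[O-:8][N+:5]1=[CH:4]CCC1` and `C/[CH:3]=[CH:7]/OC`. In the five-membered ring, C4 is double-bonded to N5, and N5 carries O8, with a positive formal charge on N5 and a negative one on O8. In the alkene, C7 bears the methoxy group and C3 bears the methyl group. As drawn, the step reads `C1C[N+:5]([O-:8])=[CH:4]C1.CO/[CH:7]=[CH:3]/C>>CO[C@H:7]1[C@@H:4]2CCC[N:5]2[O:8][C@@H:3]1C`.

As drawn, from left to right, this step is a 1,3-dipolar cycloaddition of a nitrone to an alkene.

Which bonds change? C4-C7 forms and O8-C3 forms, closing a new five-membered ring. C4-N5 drops to a single bond, and C7-C3 drops to a single bond.

What should you expect from these structures? The forecaster reasoned that two new sigma bonds in place of two pi bonds would release energy. It thought that the lost delocalization of the nitrone would hold that gain back. The forecaster reasoned that the methoxy group would push density toward C3. It argued that the nitrone oxygen would naturally go to the methoxy-bearing carbon. The drawing pairs O8 with C3. The forecaster judged that this mismatch would deny the transition state the full help of the methoxy group. It assumed that the ring would hold the nitrone in the reactive geometry.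

Now for the climb. For the numbers, the level is ωB97M-V/def2-TZVP//B3LYP-D3(BJ)/def2-SVP in the gas phase, the energies are given in electronic energy and a barrier is counted from the separated molecules, unless something else is named. The path computed for this step runs through the endo saddle point, though the exo one is lower in energy. Endo and exo go by the alkene's methyl group here, and not by its ether group. The calculation places the saddle point at a barrier of 19.7 kcal/mol in electronic energy above the separated molecules at ωB97M-V/def2-TZVP//B3LYP-D3(BJ)/def2-SVP in the gas phase. The blind forecast of 15.0 kcal/mol for the barrier in electronic energy above the separated molecules at ωB97M-V/def2-TZVP//B3LYP-D3(BJ)/def2-SVP in the gas phase proved 4.7 kcal/mol too low.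

Zero-point energy is the vibrational energy that a molecule keeps even in its lowest state. Include it and you have a barrier of 20.9 kcal/mol in electronic energy with zero-point energy above the separated molecules at ωB97M-V/def2-TZVP//B3LYP-D3(BJ)/def2-SVP in the gas phase. Enthalpy comes next, with a barrier of 20.2 kcal/mol in enthalpy above the separated molecules at ωB97M-V/def2-TZVP//B3LYP-D3(BJ)/def2-SVP in the gas phase. What about free energy? The harmonic treatment yields a barrier of 34.1 kcal/mol in free energy (harmonic, 1 atm) above the separated molecules at ωB97M-V/def2-TZVP//B3LYP-D3(BJ)/def2-SVP in the gas phase. Grimme's treatment of the low modes brings a barrier of 34.5 kcal/mol in free energy (low modes after Grimme, 1 atm) above the separated molecules at ωB97M-V/def2-TZVP//B3LYP-D3(BJ)/def2-SVP in the gas phase. Switch the standard state and you reach a barrier of 32.2 kcal/mol in free energy (harmonic, 1 M) above the separated molecules at ωB97M-V/def2-TZVP//B3LYP-D3(BJ)/def2-SVP in the gas phase. Apply both treatments and you find a barrier of 32.6 kcal/mol in free energy (low modes after Grimme, 1 M) above the separated molecules at ωB97M-V/def2-TZVP//B3LYP-D3(BJ)/def2-SVP in the gas phase.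

Where does the count start? Start from the complex and you get a barrier of 27.2 kcal/mol in electronic energy above the complex of the two partners at ωB97M-V/def2-TZVP//B3LYP-D3(BJ)/def2-SVP in the gas phase. In free energy, that zero yields a barrier of 29.9 kcal/mol in free energy (harmonic, 1 M) above the complex of the two partners at ωB97M-V/def2-TZVP//B3LYP-D3(BJ)/def2-SVP in the gas phase. Counted from the complex of the two partners the barrier in electronic energy at B3LYP-D3(BJ)/def2-SVP in the gas phase is 9.7 kcal/mol higher than counted from the separated molecules. One caution: in a basis of this size each partner borrows the other's basis functions once the two are close, which lowers the complex and the transition state by a few kcal/mol against the separated molecules (basis-set superposition).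

Where does the step lead? The calculation has a -30.7 kcal/mol reaction energy in electronic energy between the separate, relaxed molecules of the two sides at ωB97M-V/def2-TZVP//B3LYP-D3(BJ)/def2-SVP in the gas phase. The blind forecast of -28.0 kcal/mol for the reaction energy in electronic energy between the separate, relaxed molecules of the two sides at ωB97M-V/def2-TZVP//B3LYP-D3(BJ)/def2-SVP in the gas phase proved 2.7 kcal/mol too high. The path shows a -18.7 kcal/mol reaction energy in electronic energy between the minima at the two ends of the path at ωB97M-V/def2-TZVP//B3LYP-D3(BJ)/def2-SVP in the gas phase. You also meet a -11.4 kcal/mol reaction energy in electronic energy between the minima at the two ends of the path at B3LYP-D3(BJ)/def2-SVP in the gas phase.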